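How high is the barrier of the step `C(c1ccncc1)N(CC)[c:7]1nc(c[c:3]([cH:6]1)-c1ccccc1)-c1ccc(c(C)c1)O.[CH3:1]>>[C@@H:6]1([C:7](=NC(=C[C:3]1c1ccccc1)c1cc(C)c(cc1)O)N(Cc1ccncc1)CC)[CH3:1]`, and how long is C6-C1 at its transition state? The forecaster saw the drawn structures and the bonds that change; it saw no number of the calculation. As drawn, the step is an addition of a small carbon radical to a ring carbon of a six-membered aromatic ring.

In the substrate, C6 bears a hydrogen and lies in the ring between C3, which bears the phenyl group, and C7, which bears the amino nitrogen. In the product, C6 bears that hydrogen and the methyl carbon C1, and the radical centre is drawn on C3. C6-C1 forms, while C6-C3 and C7-C6 each drop to a single bond.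

The forecaster reasoned that the ring would give up its aromatic character and that this would be the main cost. The forecaster expected methyl addition to benzene to serve as the yardstick. The phenyl group on C3 should stabilise the spin developing there, and the aryl group on the far ring carbon should help to spread it. The forecaster thought that these groups would lower the barrier, though an early transition state should feel only part of that stabilisation. The forecaster argued that the amino group on C7 would make C6 electron-rich, a slight disadvantage for a weakly nucleophilic radical. It reasoned that the small methyl radical would meet only mild hindrance at C6. The forecaster concluded that the barrier should lie slightly below that of benzene. The forecaster pictured an early transition state with a long forming C6-C1 bond.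

The zero is the separate molecules, with gas-phase electronic energy. The structures and energies come from the neural network potential OrbMol v2.

For the addition of the methyl radical to C6, the computation shows a barrier of 5.1 kcal/mol. The blind guess of 8.5 kcal/mol for the barrier came out 3.4 kcal/mol too high. The energy balance of the step is a reaction energy that comes to -25.5 kcal/mol between the isolated, relaxed molecules of both sides. A single starting conformer lies behind the barrier.

Now the geometry around C6. The optimised substrate side shows C6-C3 measuring 1.38 Å in the path's first minimum and C7-C6 measuring 1.40 Å at the path's start. The saddle point has C6-C3 of length 1.40 Å at the saddle point and C7-C6 measuring 1.43 Å at the saddle. The other side of the step shows C6-C3 at 1.51 Å at the end of the path and C7-C6 measuring 1.51 Å at the path's product end. For the new bond, the optimised geometries give C6-C1 measuring 1.55 Å at the path's product end and C6-C1 measuring 2.24 Å in the transition structure. The forecast of 2.29 Å for C6-C1 ended up 0.05 Å too long. The potential approximates ωB97M-V with def2-TZVPD. A shift fitted to DFT on related steps raised the energy of the separated reactants by four tenths of a kcal/mol.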